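Notes on one change in a ring-forming step, starting from the drawings. Both reactions use the same first partner, `C[C:4](C)=[C:2]=O`: C2 sits between the oxygen and C4, and C4 carries two methyl groups. The second partner is an alkyne, `[CH:9]#[C:7]Cl` in the chloro member and `[CH:9]#[C:7]C` in the methyl member. C9 carries a hydrogen in both. The group that varies stands directly on C7, one end of the new bond C4-C7. The other new bond is C2-C9. C4-C2 drops to a single bond, and the drawn triple bond C9-C7 appears as a double bond in the products. The products `CC1(C)C(=O)C=C1Cl` and `CC1=CC(=O)C1(C)C` each hold a four-membered ring.

The forecaster pictured a polar step with positive character collecting on C7. The forecaster reasoned that the barrier would depend on how well the group there would support that charge and on how high the alkyne's occupied orbital would sit. A methyl group should do both jobs well. Chlorine should pull electron density out of the alkyne and leave C7 less able to bear the charge. The forecaster thought that donation from the chlorine lone pair would be weak. The forecaster expected the methyl member to have the lower barrier, and it guessed a value for the gap.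

Now the energies: barriers are counted from the separated molecules; unless something else is named they are given in electronic energy, in the gas phase, at ωB97M-V/def2-TZVP//B3LYP-D3(BJ)/def2-SVP. The blind forecast that the methyl member would have the lower barrier holds: the barrier in electronic energy above the separated molecules at ωB97M-V/def2-TZVP//B3LYP-D3(BJ)/def2-SVP in the gas phase for the methyl member, 27.1 kcal/mol, is lower than that for the chloro member, 29.7 kcal/mol. For the gap, the blind forecast of 2.0 kcal/mol for the gap by which the methyl member would lie below the other, both barriers taken in electronic energy above the separated molecules at ωB97M-V/def2-TZVP//B3LYP-D3(BJ)/def2-SVP in the gas phase, came out 0.6 kcal/mol too small, which counts as a hit. With the methyl group on C7, the barrier in electronic energy above the separated molecules at ωB97M-V/def2-TZVP//B3LYP-D3(BJ)/def2-SVP in the gas phase of the methyl member lies 2.6 kcal/mol below that of the chloro member.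

On to the transition states, where charges are IAO charges and bond orders are Wiberg bond orders in the IAO basis, at B3LYP-D3(BJ)/def2-SVP. The transition state is early in both members. The group stands on C7. The bond to ask about next is C4-C7, then C2-C9. The two members are about the same in the share of its change in bond order that C4-C7 has made, the share of its change in bond order that C2-C9 has made, the charge on C4, the charge on C2 and the charge on C9, all at the transition state. C2-C9 is further along than C4-C7 at the transition state of the chloro member, and at the transition state of the methyl member, C4-C7 is less advanced than C2-C9. On C7 itself, the charge on C7 at the transition state of the chloro member, -0.05 e, is more negative than that at the transition state of the methyl member, 0.09 e.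

Where the step ends, the reaction energy in electronic energy between the separate, relaxed molecules of the two sides at ωB97M-V/def2-TZVP//B3LYP-D3(BJ)/def2-SVP in the gas phase for the methyl member, -44.5 kcal/mol, is higher than that for the chloro member, -53.2 kcal/mol. For the method that supplied the geometries, the barrier in electronic energy above the separated molecules at B3LYP-D3(BJ)/def2-SVP in the gas phase for the chloro member, 21.0 kcal/mol, is higher than that for the methyl member, 19.8 kcal/mol.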